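The forecaster could see the two structures, the bonds that change, the level and the medium; it could see no number of the calculation. The reaction as drawn is `C[C:7](C)=[CH:5][CH:2]=[O:1].CS[C:8](C)=[CH2:3]>>CS[C@:8]1(C)[O:1][CH:2]=[CH:5][C:7](C)(C)[CH2:3]1`.

As drawn, from left to right, this step is a hetero-Diels-Alder reaction of a heterodiene with an alkene.

Partner A is `C[C:7](C)=[CH:5][CH:2]=[O:1]`, which bears O1, C2, C5 and C7, and partner B is `[CH2:3]=[C:8](C)SC`, which bears C3 and C8. In partner A, O1 is doubly bonded to C2, C2 is joined to C5, and C5 is doubly bonded to C7, which carries two methyl groups. In partner B, the methylene end C3 is doubly bonded to C8, which carries a methyl group and a methylthio group. Two bonds form, C7-C3 and O1-C8, and a six-membered ring of O1, C2, C5, C7, C3 and C8 closes. In the drawn product, C5-C2 rises to a double bond, while C7-C5, C2-O1 and C3-C8 each drop to a single bond.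

What should such a pair do on its way to the ring? The forecaster reasoned that the methylthio group on C8 would push electron density into C3. C3 should then be the nucleophilic end, and C7 should be the electrophilic end of partner A. The main bonding should therefore develop between these two carbons, and C7-C3 should be the shorter forming bond. The forecaster argued that the sulfur lone pair would stabilise a developing cation on C8. O1-C8 should therefore lag and stay long. The forecaster thought that the two methyl groups on C7 would raise the barrier somewhat. It reasoned that the strong match of donor and acceptor would hold the barrier down. The forecaster judged that the transition state would be early overall.

Is there a single saddle point between the partners and the ring? The search ends at a structure with a single imaginary frequency of 456i cm-1, and the path runs in one stage.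

What are the distances in that structure? The carbon-carbon closure comes with a C7-C3 distance of 1.55 Å at the product end of the path and a C7-C3 distance of 1.94 Å at the transition state. The forecast of 2.10 Å for C7-C3 proved 0.16 Å too long.

At the oxygen end of the ring stand an O1-C8 distance of 1.42 Å at the product end of the path and an O1-C8 distance of 2.57 Å at the transition state. The forecast of 2.60 Å for O1-C8 proved 0.03 Å too long, which counts as a hit.

How far has each forming bond come? By bond order is meant the Wiberg bond order in the IAO basis, by charge the IAO charge, at B3LYP-D3(BJ)/def2-SVP. C7-C3 has made 54% of its change in bond order at the transition state, and O1-C8 has made 14% of its change in bond order. The two forming bonds have made 34% of their change in bond order on average. The blind forecast that the transition state would be early holds: the saddle point is early.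

How do the two closures share the motion? Along the path O1-C8 lags behind C7-C3. Of the stretching of the two forming bonds in the imaginary mode, C7-C3 makes up 90%. The same structure has a synchronicity of 0.42 at the transition state.

What has happened to the remaining bonds of the chain and of the alkene? Within partner A the calculation has C5-C2 with a bond order of 1.38 at the transition state, C7-C5 with a bond order of 1.27 and C2-O1 with a bond order of 1.54. Within partner B stands C3-C8 with a bond order of 1.38.

Does charge pass between the two molecules? Here partner A has taken up 0.29 e of charge at the transition state, and partner B has given up 0.29 e of charge at the transition state.

What does all this cost, and what does the ring pay back? Energies are given in electronic energy at M06-2X/def2-TZVP//B3LYP-D3(BJ)/def2-SVP in the gas phase and a barrier is counted from the separated molecules, unless something else is named. The path computed for this step runs through the endo saddle point. Endo and exo go by the alkene's methyl group here, and not by its thioether group. The step as a whole comes with a reaction energy of -29.2 kcal/mol in electronic energy between the separate, relaxed molecules of the two sides at M06-2X/def2-TZVP//B3LYP-D3(BJ)/def2-SVP in the gas phase. For the saddle point, partner A brings an electronic distortion energy of partner A of 24.1 kcal/mol at B3LYP-D3(BJ)/def2-SVP in the gas phase. Partner B brings an electronic distortion energy of partner B of 12.5 kcal/mol at B3LYP-D3(BJ)/def2-SVP in the gas phase. Their contact brings an electronic interaction energy of -22.0 kcal/mol between the two distorted partners at the transition state at B3LYP-D3(BJ)/def2-SVP in the gas phase.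

How high is the climb? Two figures answer that. One is a barrier that comes to 14.5 kcal/mol in electronic energy above the separated molecules at B3LYP-D3(BJ)/def2-SVP in the gas phase. The other is a barrier that comes to 19.7 kcal/mol in electronic energy above the separated molecules at M06-2X/def2-TZVP//B3LYP-D3(BJ)/def2-SVP in the gas phase. The blind forecast of 18.0 kcal/mol for the barrier in electronic energy above the separated molecules at M06-2X/def2-TZVP//B3LYP-D3(BJ)/def2-SVP in the gas phase proved 1.7 kcal/mol too low, which counts as a hit.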